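What could the forecaster see, and what could it not? It could see the structures, the bonds that change, the level and the medium, and it could see no energy, length, bond order or charge from any calculation. The step as drawn stands here: `COC(=O)[C:3](S(C)(=O)=O)=[N+:4]=[N-:6].Cl[C:9]#[CH:7]>>COC(=O)[C@:3]1(S(C)(=O)=O)[N:4]=[N:6][CH:7]=[C:9]1Cl`. The step drawn here, read from left to right, is a 1,3-dipolar cycloaddition of a diazo compound to an alkyne. Partner A is `COC(=O)[C:3](=[N+:4]=[N-:6])S(C)(=O)=O`, which bears C3, N4 and N6, and partner B is `[CH:7]#[C:9]Cl`, which bears C7 and C9.

What can anyone read from that drawing? C3 bears the ester group and the methylsulfonyl group, and it is linked through N4 to the terminal N6. Partner B has chlorine on C9 and hydrogen on C7. Two bonds form, C3-C9 and N6-C7, and they close a five-membered ring of C3, N4, N6, C7 and C9.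

What might be inferred from the structures alone? The forecaster reasoned that the ester and methylsulfonyl groups would leave partner A poor in electrons. It reasoned, mistakenly, that the carbon end of the diazo unit would then be the electrophilic end, with N6 as the nucleophilic end; in a diazo compound the nucleophilic end is the carbon. The forecaster thought the chlorine would put electron density on C7, the carbon remote from it. On those premises it judged the pairing of C3 with C9 to be poorly matched. The step should then lean on the carbon-carbon contact, and C3-C9 was expected to be the shorter forming bond at the saddle point, with N6-C7 the longer.

The height of the barrier called for a separate argument. The forecaster argued that pyramidalizing C3 would cost energy. It reasoned that two electron-poor partners would keep the barrier from being low. It thought the bare C7 would keep the barrier from being high. Last came the position of the saddle point on the path. The forecaster reasoned that a strongly exothermic step with both forming bonds still long should have an early saddle point.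

Each of those claims needs a number, and each number needs a convention. Here the level is ωB97M-V/def2-TZVP//B3LYP-D3(BJ)/def2-SVP in the gas phase, energies are told in electronic energy and a barrier is measured from the separated molecules, save where something else is named.

What separates the two ends of the step in energy? The calculation puts the whole step at a -50.0 kcal/mol reaction energy at ωB97M-V/def2-TZVP//B3LYP-D3(BJ)/def2-SVP in the gas phase, in electronic energy, between the separate, relaxed molecules of the two sides.

What does it cost to bring the partners to the saddle point, and what do they pay back there? The 20.6 kcal/mol of electronic energy to distort partner A, the 13.3 kcal/mol of electronic energy to distort partner B and the electronic interaction energy of -17.6 kcal/mol between them add up to the barrier of 16.3 kcal/mol in electronic energy above the separated molecules at B3LYP-D3(BJ)/def2-SVP in the gas phase.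

How high, finally, is the climb? The computed answer is a 23.0 kcal/mol barrier at ωB97M-V/def2-TZVP//B3LYP-D3(BJ)/def2-SVP in the gas phase, in electronic energy, above the separated molecules. The blind forecast of 18.0 kcal/mol for the barrier in electronic energy above the separated molecules at ωB97M-V/def2-TZVP//B3LYP-D3(BJ)/def2-SVP in the gas phase lies 5.0 kcal/mol under the calculated value.

Next, the geometry of that saddle point, one forming bond at a time. The optimised structure has C3-C9 at 2.29 Å at the transition state. The forecast of 2.20 Å for C3-C9 is 0.09 Å shorter than the calculated value and counts as a hit.

The second forming bond needs the same check. The same structure has N6-C7 at 2.19 Å. The forecast of 2.50 Å for N6-C7 is 0.31 Å longer than the calculated value. The guess that C3-C9 would be the shorter forming bond does not hold.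

What are these lengths to be compared with? The product end of the path has C3-C9 at 1.49 Å at the product end of the path and N6-C7 at 1.41 Å.

A length alone is a poor scale for progress, and a second measure is needed. By bond order is meant the Wiberg bond order in the IAO basis, by charge the IAO charge, at B3LYP-D3(BJ)/def2-SVP. The saddle point has a bond order of 0.29 for C3-C9 at the transition state and a bond order of 0.31 for N6-C7.

And the bonds that the two partners bring with them? There the calculation has a bond order of 1.25 for C3-N4, a bond order of 2.49 for C9-C7 and a bond order of 2.31 for N4-N6.

Has charge moved between the partners by this point? Partner A has given up 0.07 e of charge at the transition state, and partner B has taken up 0.07 e of charge at the transition state.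

Does the path pause anywhere on the way? The path has a single stage, and along the path C3-C9 and N6-C7 change together.

One question remains: how far have the forming bonds come? C3-C9 stands at 28% of its change in bond order at the transition state, and N6-C7 stands at 27% of its change in bond order. On average the two forming bonds stand at 28% of their change in bond order. The blind forecast that the transition state would be early holds: the saddle point is early.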